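The ring of `COC(=O)[c:1]1[n:4][n:8][cH:10][n:7][n:11]1` holds four nitrogen atoms and two carbon atoms, and the two carbons carry different groups: C1 bears the methyl ester group, while C10 bears a hydrogen. Each has two ring nitrogens as neighbours, N4 and N11 at C1, N7 and N8 at C10. The triple bond of `[CH:5]#[C:3]B(OC)OC` also has two unlike ends: C3 bears the boron atom with its two methoxy groups, and C5 bears a hydrogen. The step as drawn is `COC(=O)[c:1]1[n:4][n:8][cH:10][n:7][n:11]1.COB(OC)[C:3]#[CH:5]>>COB(OC)[C:3]1=[CH:5][C@@:1]2(C(=O)OC)[N:4]=[N:8][C@@H:10]1[N:7]=[N:11]2`.

The step drawn here, read from left to right, is a Diels-Alder reaction of an azine with an alkyne.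

Two bonds form: C1-C5 joins the ester-bearing ring carbon to the hydrogen-bearing alkyne carbon, and C10-C3 joins the hydrogen-bearing ring carbon to the boron-bearing alkyne carbon. C5-C3 drops to a double bond. C1-N4 and C1-N11 drop to single bonds, as do N8-C10 and N7-C10, while N4-N8 and N11-N7 rise to double bonds. C1 and C10 end up as the bridgeheads of a bridged product. How high is the barrier to this change, and how much does its value depend on the level of theory? What do the same levels give for the reaction energy?

The saddle point and the minima on both sides were optimised at B3LYP-D3(BJ)/def2-SVP, and every other level is a single point on those geometries. Unless something else is named, an energy here is an electronic energy at B3LYP-D3(BJ)/def2-SVP in the gas phase and a barrier is counted from the separated molecules. The step has a 7.4 kcal/mol barrier at B3LYP-D3(BJ)/def2-SVP in the gas phase, in electronic energy, above the separated molecules. The first of the single-point levels gives a 9.4 kcal/mol barrier at M06-2X/6-31G(d)//B3LYP-D3(BJ)/def2-SVP in the gas phase, in electronic energy, above the separated molecules. The second gives an 11.1 kcal/mol barrier at ωB97X-D/def2-SVP//B3LYP-D3(BJ)/def2-SVP in the gas phase, in electronic energy, above the separated molecules.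

Now the whole change from the reactants to the bridged product. The calculation at the optimisation level gives a reaction energy of -42.9 kcal/mol at B3LYP-D3(BJ)/def2-SVP in the gas phase, in electronic energy, between the separate, relaxed molecules of the two sides. The first single-point level yields a reaction energy of -44.8 kcal/mol at M06-2X/6-31G(d)//B3LYP-D3(BJ)/def2-SVP in the gas phase, in electronic energy, between the separate, relaxed molecules of the two sides. The second yields a reaction energy of -44.6 kcal/mol at ωB97X-D/def2-SVP//B3LYP-D3(BJ)/def2-SVP in the gas phase, in electronic energy, between the separate, relaxed molecules of the two sides.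

How far, then, does the barrier at each single-point level lie from the value at the optimisation level? Going from B3LYP-D3(BJ)/def2-SVP to M06-2X/6-31G(d)//B3LYP-D3(BJ)/def2-SVP, in electronic energy in the gas phase, raises the barrier, counted from the separated molecules, by 2.0 kcal/mol. Going from B3LYP-D3(BJ)/def2-SVP to ωB97X-D/def2-SVP//B3LYP-D3(BJ)/def2-SVP, in electronic energy in the gas phase, raises the barrier, counted from the separated molecules, by 3.7 kcal/mol.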